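Do the two new bonds of this ring grow as a pair, or does one run ahead? The reaction as drawn is `Cl[C:4]#[N+:7][N-:5]c1ccccc1.CS(=O)(=O)[C:6]#[N:1]>>CS(=O)(=O)[c:6]1[n:5](-c2ccccc2)[n:7][c:4](Cl)[n:1]1`. The step drawn here, read from left to right, is a 1,3-dipolar cycloaddition of a nitrile imine to a nitrile.

I start with the atoms. Partner A is `Cl[C:4]#[N+:7][N-:5]c1ccccc1`, which bears C4, N5 and N7, and partner B is `CS(=O)(=O)[C:6]#[N:1]`, which bears N1 and C6. Partner A is a chain. Chlorine sits on C4, C4 is triple-bonded to N7, N7 is joined to N5, and N5 carries the phenyl ring. N7 has a formal plus and N5 a formal minus. Partner B is shorter: the methylsulfonyl group sits on C6, and C6 is triple-bonded to N1. Two bonds must form: C4-N1 and N5-C6. Neither partner loses an atom. The product has a five-membered ring.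

So the questions are clear. How long are the new bonds at the transition state? How far has each come? How high is the climb, and where does the step end?

I go to the transition state. The optimised structure has 2.33 Å for C4-N1 and 2.24 Å for N5-C6 at the transition state. In the product, I find C4-N1 measuring 1.36 Å at the product end of the path and N5-C6 measuring 1.36 Å.

Now I need a measure of progress: the bond orders are of Wiberg's kind, in the IAO basis and the charges are IAO charges, at B3LYP-D3(BJ)/def2-SVP. The new bonds show a bond order of 0.18 for C4-N1 at the transition state and a bond order of 0.21 for N5-C6. The two forming bonds have made 14% of their change in bond order on average. Along the path N5-C6 and C4-N1 change together. At the transition state, N5-C6 and C4-N1 are about equally far along. This is an early transition state.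

What remains of the old multiple bonds there? I read a bond order of 2.01 for C4-N7 at the transition state and a bond order of 2.66 for N1-C6.

Which way does charge shift along C4-N1? I set -0.11 e on C4 at the reactant end of the path beside -0.01 e on C4 at the transition state. The other end of that bond shows -0.17 e on N1 at the reactant end of the path beside -0.23 e on N1 at the transition state.

Now the cost. Energies are given in free energy (low modes after Grimme, 1 M) at ωB97M-V/def2-TZVP//B3LYP-D3(BJ)/def2-SVP in the gas phase, unless something else is named, and a barrier is counted from the separated molecules. What does it take to bend each partner into shape? The electronic distortion energy of partner A at B3LYP-D3(BJ)/def2-SVP in the gas phase, 7.5 kcal/mol, is larger than that of partner B, 4.1 kcal/mol. Against this stands an electronic interaction energy of -17.2 kcal/mol between the two distorted partners at the transition state at B3LYP-D3(BJ)/def2-SVP in the gas phase.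

How high is the climb? The calculation gives a 14.1 kcal/mol barrier in free energy (low modes after Grimme, 1 M) above the separated molecules at ωB97M-V/def2-TZVP//B3LYP-D3(BJ)/def2-SVP in the gas phase.

And where does the step end? The ring closes with a reaction energy in free energy (low modes after Grimme, 1 M) between the separate, relaxed molecules of the two sides at ωB97M-V/def2-TZVP//B3LYP-D3(BJ)/def2-SVP in the gas phase that comes to -78.0 kcal/mol.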